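`O=[C:2]=[CH:1]F.CC(C)(C)[CH:7]=[O:9]`

Fluorine sits on C1 of the ketene `O=[C:2]=[CH:1]F`, and C1 is joined to C2, which carries the ketene's oxygen. In the aldehyde `CC(C)(C)[CH:7]=[O:9]` a tert-butyl group sits on C7, and O9 is the carbonyl oxygen on that same carbon. Those four atoms are the ones that react. The product `CC(C)(C)[C@@H:7]1[O:9][C:2](=O)[C@H:1]1F` has a four-membered ring. Its ring is made of C1, C2, O9 and C7. Reading across the arrow, C1-C7 forms and C2-O9 forms. C1-C2 drops to a single bond, and C7-O9 drops to a single bond.

With only these drawings in hand, a forecaster worked out what should happen. From the structures one would expect the lone pair on O9 to attack C2 as the leading event. The forecaster reasoned that C2 would be strongly electrophilic, and it thought the fluorine on C1 would make C2 more so. The same fluorine should make C1 a poorer nucleophile toward C7, and that closure should lag further. The forecaster reasoned that the tert-butyl group on C7 would discourage C1 from closing in on C7 at the start. The forecaster concluded that C2-O9 would change before C1-C7. It expected a single transition state on a path of two stages: oxygen attack, then carbon-carbon closure. With the oxygen attack partly advanced and the ring still open, the transition state should sit at a central position. The forecaster argued that the carbonyl oxygen would be a weak nucleophile, and it reasoned that charge separation would add to the barrier. It thought the fluorine should lower the barrier somewhat, and the tert-butyl group should raise it slightly.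

Now to the calculation, and to the path from the reactant end to the product end. The level is B3LYP-D3(BJ)/def2-SVP in the gas phase and the energies are given in electronic energy, unless something else is named; a barrier is counted from the complex of the two partners. Bond orders are Wiberg bond orders in the IAO basis and charges are IAO charges.

Where does the transition state lie? The transition state lies at 25% of the stretch of the path in which the bonds change. The molecule at that spot is worth a close look, with the two new bonds in the making. At 25% of the stretch of the path in which the bonds change the electronic energy at B3LYP-D3(BJ)/def2-SVP in the gas phase is 15.4 kcal/mol above the complex of the two partners, with C1-C7 at 2.46 Å (bond order 0.23), C2-O9 at 1.75 Å (0.46).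

The height of that climb is what a chemist planning this step wants next. The calculation finds a barrier in electronic energy above the complex of the two partners at B3LYP-D3(BJ)/def2-SVP in the gas phase that comes to 15.4 kcal/mol. Beside it stands a barrier in electronic energy above the complex of the two partners at ωB97M-V/def2-TZVP//B3LYP-D3(BJ)/def2-SVP in the gas phase that comes to 17.1 kcal/mol. On the height of the barrier, the blind forecast of 29.0 kcal/mol for the barrier in electronic energy above the complex of the two partners at B3LYP-D3(BJ)/def2-SVP in the gas phase came out 13.6 kcal/mol too high. The blind forecast that the transition state would be central does not hold: judged by how far the bond changes have come, the transition state is early.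

Past the top, the same two bonds are the ones to watch on the way to the ring. At 74% of the stretch of the path in which the bonds change the electronic energy at B3LYP-D3(BJ)/def2-SVP in the gas phase is 7.7 kcal/mol below the complex of the two partners, with C1-C7 at 1.82 Å (bond order 0.82), C2-O9 at 1.40 Å (0.94).

How do the two new bonds run over the whole stretch? C2-O9 reaches half of its change at 29% of the stretch of the path in which the bonds change. C1-C7 reaches half of its change at 41% of that stretch. As to the sequence of those two changes, the blind forecast that C2-O9 would change before C1-C7 along the path has the numbers leaning its way: they put C2-O9 ahead, though not by enough on every measure for a firm call.

The final question is the shape of the whole path. The forecast that the path would run in two stages does not hold: the path runs in one stage.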